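`Fc1ccc([N:5]=[N+:6]=[N-:9])cc1.C/[CH:1]=[CH:8]/C=O>>C[C@@H:1]1[N:5](c2ccc(F)cc2)[N:6]=[N:9][C@H:8]1C=O`

`C[Si](C)(C)[N:5]=[N+:6]=[N-:9].C/[CH:1]=[CH:8]/C=O>>C[Si](C)(C)[N:5]1[N:6]=[N:9][C@H:8](C=O)[C@H:1]1C`

As drawn, from left to right, either reaction is a 1,3-dipolar cycloaddition of an azide to an alkene.

The single change between the two structures is the group on N5: the 4-fluorophenyl member carries a benzene ring bound to N5 through one ring carbon, with a fluorine atom on the ring carbon opposite that point of attachment, and the trimethylsilyl member carries a silicon atom that bears three methyl groups. In both members the azide is the chain N5, N6, N9, drawn with a positive formal charge on N6 and a negative one on N9. The alkene partner is the same molecule in both reactions: a four-carbon aldehyde with its double bond between C1 and C8, a methyl group on C1 and the aldehyde group on C8. Two bonds form, N5-C1 and N9-C8, and no bond breaks as drawn. N5-N6 drops to a single bond, and C1-C8 drops to a single bond. The varied group stands directly on N5, an atom that gains a bond in the reaction. Each product is a neutral five-membered ring of the atoms N5, N6, N9, C8 and C1, with a double bond drawn between N6 and N9.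

No structure is optimised anew for either level: the geometries are those of B3LYP-D3(BJ)/def2-SVP; two barriers that lie 1.0 kcal/mol or less apart count as too close to call; the zero of both barriers is the separated molecules; all barriers here are electronic energies in the gas phase.

At B3LYP/def2-SVP the barrier is 20.3 kcal/mol for the 4-fluorophenyl member and 22.3 kcal/mol for the trimethylsilyl member, a gap of 2.0 kcal/mol with the 4-fluorophenyl member as the lower.

At B3LYP-D3(BJ)/def2-SVP one finds a barrier of 12.1 kcal/mol for the 4-fluorophenyl member and of 12.7 kcal/mol for the trimethylsilyl member, a gap of 0.6 kcal/mol: too close to call.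

The 4-fluorophenyl member's barrier moves by -8.2 kcal/mol from B3LYP/def2-SVP to B3LYP-D3(BJ)/def2-SVP, the trimethylsilyl member's by -9.6 kcal/mol; taken as the trimethylsilyl member's barrier less the 4-fluorophenyl member's, the gap is +2.0 kcal/mol at B3LYP/def2-SVP and +0.6 kcal/mol at B3LYP-D3(BJ)/def2-SVP, a move of 1.4 kcal/mol.

Among 648 counted pairs that 640 reactions of the class form, the median size of a barrier's move is 7.5 kcal/mol, that of a gap's move 0.6 kcal/mol; 1.2 kcal/mol or less is the move of eight gaps in ten; the order that is called at B3LYP/def2-SVP, in 355 pairs, stands at B3LYP-D3(BJ)/def2-SVP in 294, is turned round in 1 and is too close to call in 60; the count takes in this pair too.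

When a further pair of the class is taken up, take the gap at B3LYP/def2-SVP as the estimate of the gap at B3LYP-D3(BJ)/def2-SVP, usually to within 1.2 kcal/mol; the barriers themselves move at least twice as far: 7.5 kcal/mol in the median against 0.6 kcal/mol; what is counted is what the change of level does to a pair's gap, not the error of either level.

The gap of this pair moves by 1.4 kcal/mol, which lies beyond the 1.2 kcal/mol that covers eight cases of ten; the order of the two is called at B3LYP/def2-SVP and too close to call at B3LYP-D3(BJ)/def2-SVP.

How often such an estimate holds was counted on some computed cases of the class; for further cases it may hold less often.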